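A: Take `C1COC([C:6]([CH2:4][O:3][CH:8]=[CH2:2])=[CH2:7])O1` as drawn. C6 carries a five-membered ring with two oxygens, a dioxolane, joined through the ring carbon that stands between those oxygens. C6 also has a double bond to C7, a methylene end, and a single bond to C4. C4 is a methylene group bonded to O3, and O3 holds the vinyl group, C8 and C2.

B: So the one substituent sits on C6?

A: Yes. C6 is the central carbon of the allyl part, and C4, C7, C8 and C2 carry hydrogens as their only substituents.

B: What has to change?

A: The reaction is `C1COC([C:6]([CH2:4][O:3][CH:8]=[CH2:2])=[CH2:7])O1>>C1COC([C:6](=[CH2:4])[CH2:7][CH2:2][CH:8]=[O:3])O1`, a Claisen rearrangement. C2-C7 forms and O3-C4 breaks. C8-O3 rises to a double bond, the aldehyde of the product, and C4-C6 rises to a double bond. C2-C8 drops to a single bond, and C6-C7 drops to a single bond.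

B: Both paths change those same bonds. Where is the fork, then?

A: In the name. The six reacting atoms form a ring at the transition state, a chair on one path and a boat on the other.

B: What should one expect from the structures alone?

A: The forecaster reasoned that a group on the central carbon would point outward in either shape. It expected that the dioxolane would mostly ride along and would neither enhance nor erase the usual preference. The forecaster argued that the chair would keep the two partial bonds staggered. It reasoned that the boat would force eclipsing, and it judged that this eclipsing would cost energy. The forecaster expected that the chair path would have the lower barrier. It also expected a gap in the ordinary range for an essentially unsubstituted Claisen system. The level is ωB97M-V/def2-TZVP//B3LYP-D3(BJ)/def2-SVP in the gas phase and the energies are given in electronic energy, unless something else is named; a barrier is counted from the reactant at its lowest located minimum. On the order of the two barriers, the blind forecast that the chair path would have the lower barrier holds: the barrier in electronic energy above the reactant at its lowest located minimum at ωB97M-V/def2-TZVP//B3LYP-D3(BJ)/def2-SVP in the gas phase on the boat path, 36.6 kcal/mol, is higher than that on the chair path, 31.9 kcal/mol. As for the size of the gap, the blind forecast of 4.0 kcal/mol for the gap by which the chair path would lie below the other, both barriers taken in electronic energy above the reactant at its lowest located minimum at ωB97M-V/def2-TZVP//B3LYP-D3(BJ)/def2-SVP in the gas phase, came out 0.7 kcal/mol too small, which counts as a hit.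

B: Where does that leave the two paths?

A: The barrier in electronic energy above the reactant at its lowest located minimum at ωB97M-V/def2-TZVP//B3LYP-D3(BJ)/def2-SVP in the gas phase of the boat path lies 4.7 kcal/mol above that of the chair path. The chair path is favoured over the boat path, of the paths computed.

B: Now the saddle points themselves. How far has each bond come?

A: Bond orders are Wiberg bond orders in the IAO basis and charges are IAO charges, at B3LYP-D3(BJ)/def2-SVP. The optimised structures show 2.35 Å for C2-C7 and 1.91 Å for O3-C4 at the chair transition state, beside 2.37 Å for C2-C7 and 1.94 Å for O3-C4 at the boat transition state. O3-C4 is further along than C2-C7 at the chair transition state, and at the boat transition state, O3-C4 is further along than C2-C7. The transition state is central in both paths.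

B: What do the two saddle points share?

A: The two paths are about the same in the C2-C7 distance, the charge on O3, the charge on C4 and the charge on C7, all at the transition state.

B: And C2, the end of the vinyl group?

A: There the calculation has a charge of -0.32 e on C2 at the chair transition state, beside a charge of -0.34 e on C2 at the boat transition state.

B: Both paths end in `C=C(CCC=O)C1OCCO1`. What about the energy of the whole step?

A: The reaction energy in electronic energy between the separate, relaxed molecules of the two sides at ωB97M-V/def2-TZVP//B3LYP-D3(BJ)/def2-SVP in the gas phase on the chair path, -18.1 kcal/mol, and that on the boat path, -18.1 kcal/mol, are about the same.

B: And the barriers from the level of the geometries?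

A: The barrier in electronic energy above the reactant at its lowest located minimum at B3LYP-D3(BJ)/def2-SVP in the gas phase on the chair path, 25.6 kcal/mol, is lower than that on the boat path, 31.3 kcal/mol.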